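Student: Take `C[CH2:4][CH2:7][NH:5]C=O>>O=C[NH+:5]=[CH-:7].C[CH3:4]`: which bonds have to be made and broken here, and what does this step cost?

Tutor: C4-H7 has to be made, C7-H7 and C4-C7 have to be broken, and C7-N5 rises to a double bond. The class of this step gathers steps that start from one molecule, drawn from two public data sets and recomputed at one level, in each of which, as here, a carbon-hydrogen bond forms, a carbon-carbon bond breaks, a carbon-hydrogen bond breaks and a carbon-nitrogen single bond becomes a double bond. For the class it counts which bonds change and which of them share an atom, nothing else in the molecule; no member has more than 10 non-hydrogen atoms.

Look at the reactant, `C[CH2:4][CH2:7][NH:5]C=O`, a formamide with a propyl chain on nitrogen. The chain is unbranched: C4 is a methylene carbon bearing the methyl group and joined to C7, and C7 is a second methylene carbon joined to N5. N5 bears one hydrogen and the formyl group. C7 carries H7 and one further hydrogen, and C4 carries two hydrogens.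

One molecule enters and two leave. H7 parts from C7 and ends on C4, the very carbon that C7 loses as a neighbour. At the saddle point C4, C7 and H7 form a ring of three atoms, and N5 lies outside that ring.

The product that holds C4 is ethane, `C[CH3:4]`, in which C4 has gained H7. The other product, `[CH-:7]=[NH+:5]C=O`, has its new double bond between C7 and N5. C7 there bears one hydrogen and a formal negative charge, and N5 bears a formal positive charge. That molecule is neutral overall.

The two barriers told here count from the minimum at the reactant end of the path; in this class one molecule passes through the saddle point; all at B3LYP-D3(BJ)/def2-SVP, geometries and harmonic frequencies too, as an ideal gas at 298.15 K and 1 atm. Three terms lead from the electronic barrier to the free energy of activation: zero-point energy, thermal enthalpy, and minus the temperature times the entropy, each as a change. This step's barrier: 85.2 kcal/mol in electronic energy, 79.8 kcal/mol in free energy; the correction is -5.4 kcal/mol. A lone molecule gives up neither its translation nor much of its rotation on the way up, so the entropy term stays small: -0.4 kcal/mol. In the 89 steps counted for this class the median correction is -5.5 kcal/mol, four in five from -6.4 kcal/mol to -4.3 kcal/mol; this step's correction lies inside that range. The rule to carry over: electronic barrier less 5.5 kcal/mol gives the barrier in free energy, within 1.2 kcal/mol for at least four in five counted steps. For this step the median correction gives 79.7 kcal/mol, the computed barrier 79.8 kcal/mol: a gap of 0.1 kcal/mol, inside the margin.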